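`FC(F)(F)O/[CH:4]=[CH:1]\[CH2:5][O:2][C:7](C(F)(F)F)=[NH:8]`

C4 carries a trifluoromethoxy group and is joined by a double bond to C1. C5 is a methylene carbon bonded to C1 and to O2. O2 is bonded to C7, which bears a trifluoromethyl group and a double bond to the nitrogen N8. The step as drawn is `FC(F)(F)O/[CH:4]=[CH:1]\[CH2:5][O:2][C:7](C(F)(F)F)=[NH:8]>>FC(F)(F)O[C@H:4]([NH:8][C:7](C(F)(F)F)=[O:2])[CH:1]=[CH2:5]`.

Which bonds change? N8-C4 forms and O2-C5 breaks. C7-O2 rises to a double bond and C5-C1 rises to a double bond, while N8-C7 drops to a single bond and C1-C4 drops to a single bond. C4 ends up holding both the nitrogen and the trifluoromethoxy group. The step drawn here, read from left to right, is a [3,3]-sigmatropic rearrangement of an allylic imidate to an amide (the Overman type).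

Where do the geometries come from? The saddle point and the minima on both sides were optimised at B3LYP-D3(BJ)/def2-SVP in gas phase. At the saddle point the reacting atoms form a ring of six atoms, a chair. B3LYP-D3(BJ)/def2-TZVP and M06-2X/def2-TZVP are single points on those geometries.

How high is the barrier at each of these three levels? Unless the sentence names something else, read every energy as electronic energy at B3LYP-D3(BJ)/def2-SVP in the gas phase and every barrier as measured from the reactant at its lowest located minimum. Computed, the step faces a 31.5 kcal/mol barrier at B3LYP-D3(BJ)/def2-SVP in the gas phase, in electronic energy, above the reactant at its lowest located minimum. The first single point yields a 32.1 kcal/mol barrier at B3LYP-D3(BJ)/def2-TZVP//B3LYP-D3(BJ)/def2-SVP in the gas phase, in electronic energy, above the reactant at its lowest located minimum. The second single point yields a 39.7 kcal/mol barrier at M06-2X/def2-TZVP//B3LYP-D3(BJ)/def2-SVP in the gas phase, in electronic energy, above the reactant at its lowest located minimum.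

What separates the two ends of the path? The optimised geometries give a -20.5 kcal/mol reaction energy at B3LYP-D3(BJ)/def2-SVP in the gas phase, in electronic energy, between the reactant and the product, each at its lowest located minimum. The first single point yields a -17.7 kcal/mol reaction energy at B3LYP-D3(BJ)/def2-TZVP//B3LYP-D3(BJ)/def2-SVP in the gas phase, in electronic energy, between the reactant and the product, each at its lowest located minimum. The second single point yields a -16.1 kcal/mol reaction energy at M06-2X/def2-TZVP//B3LYP-D3(BJ)/def2-SVP in the gas phase, in electronic energy, between the reactant and the product, each at its lowest located minimum.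

How far does each single-point barrier stand from that of the geometry's own level? For the first single point, from B3LYP-D3(BJ)/def2-SVP to B3LYP-D3(BJ)/def2-TZVP//B3LYP-D3(BJ)/def2-SVP the barrier, counted from the reactant at its lowest located minimum, moves by 0.6 kcal/mol: the two values count as about the same; both barriers are in electronic energy in the gas phase. For the second single point, from B3LYP-D3(BJ)/def2-SVP to M06-2X/def2-TZVP//B3LYP-D3(BJ)/def2-SVP the barrier, counted from the reactant at its lowest located minimum, rises by 8.2 kcal/mol; both barriers are in electronic energy in the gas phase.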